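What did the forecaster have to go on, and what was withheld? It had the two drawn molecules, the drawn product, and the list of bonds that change. It had no geometry, no energy and no charge from any calculation. The whole step reads `Br[C:7]([CH:4]=[CH2:2])=[CH2:3].COC[CH:8]=[O:9]>>COC[C@@H:8]1[CH2:2][CH:4]=[C:7](Br)[CH2:3][O:9]1`. To fix the names, partner A is `[CH2:2]=[CH:4][C:7](=[CH2:3])Br`, which bears C2, C3, C4 and C7, and partner B is `COC[CH:8]=[O:9]`, which bears C8 and O9.

What can anyone read off the drawing? C2-C8 forms and C3-O9 forms, and these are the two new bonds of the product. The product holds a six-membered ring with one oxygen in it, and bromine stays on C7 throughout. C4-C7, drawn single at the start, rises to a double bond. C2-C4 drops to a single bond, C7-C3 drops to a single bond, and C8-O9 drops to a single bond.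

How did the reasoning run from there? The forecaster judged the two molecules to be a poor electronic pairing. It reasoned that the ether-bearing substituent would help the aldehyde only mildly. It thought that bromine would neither ease the climb nor polarise the four-carbon unit strongly. The forecaster reasoned that a carbonyl group should be a reluctant partner beside a carbon-carbon double bond. It expected a further penalty from joining two free molecules into one, and its figure for the barrier was expected to reflect both effects. On the geometry, the forecaster reasoned that the carbonyl carbon would be the electrophilic site and the unsubstituted end of the four-carbon unit the nucleophilic one, though the latter is probably mistaken, as bromine tends to make the other end, C3, the more nucleophilic. The carbon-carbon contact was expected to be the tighter of the two, and the carbon-oxygen contact was expected to be the longer one. The forecaster pictured a ring only partly closed, and it guessed a transition state of central position.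

What must be known before any of this can be weighed? The shape of the path comes before all else: the path has a single stage. At the exo saddle point the reacting atoms form a ring of six atoms.

How close have the two carbons come? The optimised saddle point has a C2-C8 distance of 2.07 Å at the transition state, set against a C2-C8 distance of 1.53 Å at the product end of the path. The blind forecast of 2.05 Å for C2-C8 at the transition state came out 0.02 Å too short, which counts as a hit.

And the carbon-oxygen contact? Here the geometry shows a C3-O9 distance of 2.02 Å, where the finished ring has a C3-O9 distance of 1.41 Å at the product end of the path. On this second length, the blind forecast of 2.30 Å for C3-O9 at the transition state came out 0.28 Å too long.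

A distance alone does not tell how much bonding is there, and a convention is needed: by bond order is meant the Wiberg bond order in the IAO basis, by charge the IAO charge, at B3LYP-D3(BJ)/def2-SVP. By that yardstick the bond order of C2-C8 at the transition state, 0.45, is larger than that of C3-O9, 0.36. Counted against the product, C2-C8 has covered 45% of the way to its product bond order at the transition state, and C3-O9 has covered 37% of the way to its product bond order. For the pair, the two forming bonds have made 41% of their change in bond order on average. As to where the saddle point lies along the path: the blind forecast that the transition state would be central holds: the transition state is central.

Does charge pass between the molecules? In the calculation partner A has given up 0.19 e of charge at the transition state, and partner B has taken up 0.19 e of charge at the transition state.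

What does the climb consist of? Energies need their convention too: energies are given in free energy (harmonic, 1 M) at ωB97M-V/def2-TZVP//B3LYP-D3(BJ)/def2-SVP in the gas phase, unless something else is named, and a barrier is counted from the separated molecules. Split into its parts, the 25.5 kcal/mol of electronic energy to distort partner A, the 13.6 kcal/mol of electronic energy to distort partner B and the electronic interaction energy of -18.9 kcal/mol between them add up to the barrier of 20.2 kcal/mol in electronic energy above the separated molecules at B3LYP-D3(BJ)/def2-SVP in the gas phase. Between the two molecules, the electronic distortion energy of partner A at B3LYP-D3(BJ)/def2-SVP in the gas phase, 25.5 kcal/mol, is larger than that of partner B, 13.6 kcal/mol.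

What lies at the far end? The ring closure comes with a reaction energy of -13.9 kcal/mol in free energy (harmonic, 1 M) between the separate, relaxed molecules of the two sides at ωB97M-V/def2-TZVP//B3LYP-D3(BJ)/def2-SVP in the gas phase.

How high is the barrier itself, and how does the answer depend on the method used? Across the methods tried, the barrier in free energy (harmonic, 1 M) above the separated molecules in the gas phase, always with the saddle point and the minima on both sides as optimised at B3LYP-D3(BJ)/def2-SVP, comes to 33.1 kcal/mol at B3LYP-D3(BJ)/def2-SVP, 31.7 kcal/mol at B3LYP-D3(BJ)/6-31G(d), 31.2 kcal/mol at PBE0-D3(BJ)/def2-SVP, 33.5 kcal/mol at PBE0-D3(BJ)/def2-TZVP and 38.3 kcal/mol at ωB97M-V/def2-TZVP. Against the final value of that series, the blind forecast of 33.0 kcal/mol for the barrier in free energy (harmonic, 1 M) above the separated molecules at ωB97M-V/def2-TZVP//B3LYP-D3(BJ)/def2-SVP in the gas phase came out 5.3 kcal/mol too low.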